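The reaction `CC[N+:1](=[CH2:4])[O-:5].CCN(C)[C:6]#[N:9]>>CCN(C)[C:6]1=[N:9][CH2:4][N:1](CC)[O:5]1` has two bonds to make, C4-N9 and O5-C6. The step drawn here, read from left to right, is a 1,3-dipolar cycloaddition of a nitrone to a nitrile.

Every atom of both molecules reappears in the product. The nitrone, `CC[N+:1](=[CH2:4])[O-:5]`, brings a three-atom unit: C4 is a methylene end doubly bonded to N1, and N1 is singly bonded to O5. As drawn, N1 bears the formal positive charge and O5 the formal negative charge. The remaining group on this unit is an ethyl group on N1, which stays attached to that atom. The nitrile, `CCN(C)[C:6]#[N:9]`, brings a two-atom unit, the triple bond between C6 and N9. C6 carries an amino nitrogen that bears one methyl group and one ethyl group, and N9 is the terminal atom, with no substituent. That amino group stays attached to C6.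

The drawn reaction pairs the ends of the two units in one way: the methylene carbon C4 attaches to the terminal nitrogen N9, and the oxygen O5 attaches to the substituted carbon C6. C4-N1 drops to a single bond, and N9-C6 drops to a double bond. At the saddle point, the reacting atoms C4, N1, O5, C6 and N9 form a ring of five atoms.

The product, `CCN(C)[C:6]1=[N:9][CH2:4][N:1](CC)[O:5]1`, is new by its ring of five atoms, closed through C4-N9 and O5-C6. Its N1 and O5 bear no formal charge, and its C6 bears the amino group outside the ring.

Both barriers are electronic energies in the gas phase, counted from the separated molecules, on geometries from B3LYP-D3(BJ)/def2-SVP. -1.0 kcal/mol: by so much this step's barrier moves from M06-2X/def2-TZVP, 11.0 kcal/mol, to ωB97M-V/def2-TZVP, 10.0 kcal/mol. For that change the class's median is -1.3 kcal/mol over 49 steps computed alike; eight of ten lie between -1.9 kcal/mol and -0.8 kcal/mol; this step lies inside that span. The barrier at M06-2X/def2-TZVP with the class's median added came within 0.6 kcal/mol of the barrier at ωB97M-V/def2-TZVP in eight of ten or more of these steps: allow for as much on a next step of the class. On this step itself 11.0 kcal/mol with the median added gives 9.7 kcal/mol, 0.3 kcal/mol from the 10.0 kcal/mol at ωB97M-V/def2-TZVP: within that allowance; with nothing added the two barriers lie 1.0 kcal/mol apart; this step is one of the 49 steps counted.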